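I start with the ring of six reacting atoms at the saddle point of `CN(C)C(=O)[C:8]([CH:7]=[CH2:2])=[CH2:6].FC(F)[CH:5]=[O:9]>>CN(C)C(=O)[C:8]1=[CH:7][CH2:2][C@H:5](C(F)F)[O:9][CH2:6]1`. Going round it, I read C2, C7, C8, C6, O9, C5. The diene is `[CH2:2]=[CH:7][C:8](=[CH2:6])C(=O)N(C)C`, with C2 and C6 as its two ends and the dimethylamide group on C8. The heterodienophile is `[O:9]=[CH:5]C(F)F`; its C5 carries the difluoromethyl group and is double-bonded to O9. Two bonds form: C2-C5 and C6-O9. C7-C8 rises to a double bond. C2-C7 drops to a single bond. C8-C6 drops to a single bond. C5-O9 drops to a single bond. The product is `CN(C)C(=O)[C:8]1=[CH:7][CH2:2][C@H:5](C(F)F)[O:9][CH2:6]1`, a six-membered ring with O9 as its one oxygen and C7-C8 as its double bond.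

The step drawn here, read from left to right, is a hetero-Diels-Alder reaction of a diene with a heterodienophile.

The transition state is exo, with difluoromethyl as the reference group. That settles the structures, and I move on to the energies. The saddle point and the minima on both sides were optimised at B3LYP-D3(BJ)/def2-SVP. Every other level is a single point on those structures. How high is the barrier at the level that found them? What is the energy of the whole step? And how far do these numbers differ at each other level?

The setting, unless another is named: electronic energy, B3LYP-D3(BJ)/def2-SVP, the gas phase, with a barrier measured from the separated molecules.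

I take the barrier now: the calculation gives a barrier of 8.8 kcal/mol at B3LYP-D3(BJ)/def2-SVP in the gas phase, in electronic energy, above the separated molecules. For the whole step I write down a reaction energy of -37.2 kcal/mol at B3LYP-D3(BJ)/def2-SVP in the gas phase, in electronic energy, between the separate, relaxed molecules of the two sides. These two are my reference.

Next I keep the functional and change the basis set. This single point puts the step at a barrier of 15.0 kcal/mol at B3LYP-D3(BJ)/def2-TZVP//B3LYP-D3(BJ)/def2-SVP in the gas phase, in electronic energy, above the separated molecules. The same structures also yield a reaction energy of -28.6 kcal/mol at B3LYP-D3(BJ)/def2-TZVP//B3LYP-D3(BJ)/def2-SVP in the gas phase, in electronic energy, between the separate, relaxed molecules of the two sides. With B3LYP-D3(BJ)/def2-SVP as the reference, B3LYP-D3(BJ)/def2-TZVP//B3LYP-D3(BJ)/def2-SVP gives a barrier, counted from the separated molecules, that is 6.2 kcal/mol higher, in electronic energy in the gas phase.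

Now I return to the basis set I began with and change the functional. Here the saddle point stands at a barrier of 6.9 kcal/mol at PBE0-D3(BJ)/def2-SVP//B3LYP-D3(BJ)/def2-SVP in the gas phase, in electronic energy, above the separated molecules. The two sides of the step are separated by a reaction energy of -46.2 kcal/mol at PBE0-D3(BJ)/def2-SVP//B3LYP-D3(BJ)/def2-SVP in the gas phase, in electronic energy, between the separate, relaxed molecules of the two sides. With B3LYP-D3(BJ)/def2-SVP as the reference, PBE0-D3(BJ)/def2-SVP//B3LYP-D3(BJ)/def2-SVP gives a barrier, counted from the separated molecules, that is 1.9 kcal/mol lower, in electronic energy in the gas phase.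

Two levels remain, and each has its own functional and its own basis set. I take them one at a time. The first yields a barrier of 10.6 kcal/mol at M06-2X/6-31G(d)//B3LYP-D3(BJ)/def2-SVP in the gas phase, in electronic energy, above the separated molecules. For the whole step it yields a reaction energy of -43.7 kcal/mol at M06-2X/6-31G(d)//B3LYP-D3(BJ)/def2-SVP in the gas phase, in electronic energy, between the separate, relaxed molecules of the two sides. With B3LYP-D3(BJ)/def2-SVP as the reference, M06-2X/6-31G(d)//B3LYP-D3(BJ)/def2-SVP gives a barrier, counted from the separated molecules, that is 1.8 kcal/mol higher, in electronic energy in the gas phase.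

One level is left. On the same structures I read a barrier of 16.8 kcal/mol at ωB97X-D/6-311+G(d,p)//B3LYP-D3(BJ)/def2-SVP in the gas phase, in electronic energy, above the separated molecules. The step itself comes out at a reaction energy of -35.5 kcal/mol at ωB97X-D/6-311+G(d,p)//B3LYP-D3(BJ)/def2-SVP in the gas phase, in electronic energy, between the separate, relaxed molecules of the two sides. With B3LYP-D3(BJ)/def2-SVP as the reference, ωB97X-D/6-311+G(d,p)//B3LYP-D3(BJ)/def2-SVP gives a barrier, counted from the separated molecules, that is 8.0 kcal/mol higher, in electronic energy in the gas phase.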